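`C[C:6](C)([C:3]#[CH:4])[O:8][S@@:2](=O)c1ccoc1`

C6 carries two methyl groups and the alkyne carbon C3, whose triple bond runs to C4, a terminal carbon with one hydrogen. C6 also carries O8, which links it to S2, a sulfur drawn with a defined configuration; S2 bears a second oxygen, doubly bonded, and a furan ring joined through a ring carbon that does not touch the ring oxygen: `C[C:6](C)([C:3]#[CH:4])[O:8][S@@:2](=O)c1ccoc1>>C[C:6](C)=[C:3]=[CH:4][S:2](=O)(c1ccoc1)=[O:8]`. As drawn, from left to right, this step is a [2,3] rearrangement of a propargyl sulfinate to an allenyl sulfone. Across the step, C4-S2 forms and C6-O8 breaks. C4-C3 drops to a double bond, C3-C6 rises to a double bond, and O8-S2 rises to a double bond. At the saddle point, the reacting atoms C4, C3, C6, O8 and S2 form a ring of five atoms. The product has C3 at the centre of two adjacent double bonds, with C6 at one end bearing the two methyl groups and C4 at the other bearing its hydrogen and the sulfur, and S2 is now a sulfone sulfur with two doubly bonded oxygens. Electronic energies in the gas phase, barriers from the reactant at its lowest located minimum; both levels on geometries from B3LYP-D3(BJ)/def2-SVP. This step's barrier is 32.2 kcal/mol at M06-2X/def2-TZVP and 30.4 kcal/mol at ωB97M-V/def2-TZVP: it moves by -1.8 kcal/mol. The moves of 85 steps computed alike in its class have the median -2.7 kcal/mol; between -3.8 kcal/mol and -1.9 kcal/mol fall eight of ten moves: this step lies over the upper end of that span. Take the barrier at M06-2X/def2-TZVP of a next step computed alike and add the median of its class; the barrier at ωB97M-V/def2-TZVP should lie within 1.1 kcal/mol of that: for eight of ten or more of the counted steps the allowance was enough. This step's own barriers, 32.2 kcal/mol at M06-2X/def2-TZVP and 30.4 kcal/mol at ωB97M-V/def2-TZVP, differ by 1.8 kcal/mol; the median puts the sum at 29.5 kcal/mol, a distance of 0.9 kcal/mol: within the allowance; the allowance is the greater distance from the median to an end of the span, so a step past the end nearer the median may still lie within it. This step is not among the 85 steps counted.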